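`C/[N:7]=[CH:6]/[CH:3]=[CH:8]\[O:5][Si:1](C)(C)C1CC1`

N7-Si1 is the bond to be made and O5-Si1 the bond to be broken in `C/[N:7]=[CH:6]/[CH:3]=[CH:8]\[O:5][Si:1](C)(C)C1CC1>>C[N:7](/[CH:6]=[CH:3]\[CH:8]=[O:5])[Si:1](C)(C)C1CC1`.

As drawn, from left to right, this step is a 1,5-shift of a silyl group from oxygen to nitrogen.

The reactant is one open chain that joins an imine to a silyl enol ether: N7 carries a methyl group and is double-bonded to C6, C6 is singly bonded to C3, C3 is double-bonded to C8, and C8 is singly bonded to O5, which bears the silyl group. Si1 carries two methyl groups and a cyclopropyl ring besides O5. Each of C6, C3 and C8 bears one hydrogen, and across C3-C8 the drawing places C6 and O5 cis. Along the chain, C8-O5 rises to a double bond, C3-C8 drops to a single bond, C6-C3 rises to a double bond and N7-C6 drops to a single bond. New in the product are an aldehyde at C8, with O5 now bearing no silicon, and a nitrogen N7 that bears the methyl group, C6 and Si1; across C6-C3 the drawing places N7 and C8 cis.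

In this class one molecule passes through the saddle point; level, geometries and harmonic frequencies: B3LYP-D3(BJ)/def2-SVP, gas phase; both barriers count from the reactant at its lowest located minimum. Zero-point energy is what a molecule's vibrations keep at absolute zero; a barrier takes in its change from starting point to saddle point. For this step the calculation gives 10.6 kcal/mol in electronic energy and 11.7 kcal/mol with zero-point energy: its correction is +1.1 kcal/mol. Over 65 counted steps of the class: a median correction of +0.5 kcal/mol, +0.3 kcal/mol to +0.8 kcal/mol for four in five; this step's correction lies over that range. With 0.5 kcal/mol added, the electronic barrier met the barrier with zero-point energy within 0.3 kcal/mol in at least four of five counted steps; the same serves for a further step of the class. Checked on this step itself: 11.1 kcal/mol from the rule, 11.7 kcal/mol from the calculation, a distance of 0.6 kcal/mol, outside the margin.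

How often such an estimate holds was counted on some computed cases of the class; for further cases it may hold less often.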